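Start with the drawn structure, `N#C[CH:1]([C:8]#[N:5])[NH:7][CH3:2]`. C1 is a saturated carbon that carries two cyano groups, one hydrogen and the amine nitrogen N7. N7 in turn bears one hydrogen and a methyl group, whose carbon is C2 and one of whose hydrogens is H2. One of the two cyano groups, C8 with N5, takes part; the other stays as it is.

The products are `[CH2:2]=[NH:7]` and `N#C[CH:1]=[C:8]=[NH:5]`, so the molecule splits in two. N7-C1 breaks, which frees the amine part. C2-H2 breaks, and N5-H2 forms, so the methyl hydrogen ends up on the cyano nitrogen. C2-N7 rises to a double bond in the small imine. C1-C8 rises to a double bond, and C8-N5 drops to a double bond, which leaves a cumulated chain from C1 through C8 to N5 in the second fragment. At the saddle point the reacting atoms H2, C2, N7, C1, C8 and N5 form a ring of six atoms.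

The geometries of the saddle point and of the minima on both sides come from B3LYP-D3(BJ)/def2-SVP; every other level is a single point on them. How high is the barrier for this fragmentation, and how does the number move from one level to the next?

A word on bookkeeping comes before any energy: barriers are counted from the minimum at the reactant end of the path; unless something else is named they are given in electronic energy, in the gas phase, at B3LYP-D3(BJ)/def2-SVP. For the climb to the six-membered saddle point, the calculation gives this result: on the geometries optimised at B3LYP-D3(BJ)/def2-SVP, the saddle point's and those of the minima on both sides, the barrier in electronic energy above the minimum at the reactant end of the path in the gas phase comes to 56.2 kcal/mol at B3LYP/def2-SVP, 63.2 kcal/mol at M06-2X/def2-TZVP, 63.7 kcal/mol at ωB97M-V/def2-TZVP and 55.2 kcal/mol at B3LYP-D3(BJ)/def2-SVP.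

What does the step cost between its two end points? At the geometry's own level the calculation gives a reaction energy of 17.2 kcal/mol in electronic energy between the minima at the two ends of the path at B3LYP-D3(BJ)/def2-SVP in the gas phase. Leaving out the dispersion term gives a reaction energy of 14.8 kcal/mol in electronic energy between the minima at the two ends of the path at B3LYP/def2-SVP//B3LYP-D3(BJ)/def2-SVP in the gas phase. The next functional gives a reaction energy of 22.3 kcal/mol in electronic energy between the minima at the two ends of the path at M06-2X/def2-TZVP//B3LYP-D3(BJ)/def2-SVP in the gas phase. The remaining one gives a reaction energy of 21.8 kcal/mol in electronic energy between the minima at the two ends of the path at ωB97M-V/def2-TZVP//B3LYP-D3(BJ)/def2-SVP in the gas phase.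

Now the shifts of the barrier, in the same order. According to the calculation, going from B3LYP-D3(BJ)/def2-SVP to B3LYP/def2-SVP//B3LYP-D3(BJ)/def2-SVP, in electronic energy in the gas phase, moves the barrier, counted from the minimum at the reactant end of the path, by 1.0 kcal/mol, which counts as about the same. For the second level, going from B3LYP-D3(BJ)/def2-SVP to M06-2X/def2-TZVP//B3LYP-D3(BJ)/def2-SVP, in electronic energy in the gas phase, raises the barrier, counted from the minimum at the reactant end of the path, by 8.0 kcal/mol. For the third, going from B3LYP-D3(BJ)/def2-SVP to ωB97M-V/def2-TZVP//B3LYP-D3(BJ)/def2-SVP, in electronic energy in the gas phase, raises the barrier, counted from the minimum at the reactant end of the path, by 8.5 kcal/mol.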